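Six atoms carry all the change in `[CH2:5]=[CH:3][O:6][C@@H:1]([CH:2]=[CH2:8])C1CC1`: C1, C2, C8, C5, C3 and O6. In the reactant they make an open chain. O6 is bonded to C1, which also bears a cyclopropyl group and the vinyl group C2-C8, and O6 is bonded on its other side to C3 of the second vinyl group, C3-C5. The two methylene ends, C5 and C8, are the termini of this chain and are not bonded to each other. The labelled reaction is `C1CC1[C@@H:1]([O:6][CH:3]=[CH2:5])[CH:2]=[CH2:8]>>C1CC1/[CH:1]=[CH:2]\[CH2:8][CH2:5][CH:3]=[O:6]`.

Reading the product `[O:6]=[CH:3][CH2:5][CH2:8]/[CH:2]=[CH:1]\C1CC1` against the reactant gives the bookkeeping. C5-C8 forms and O6-C1 breaks. C3-O6 rises to a double bond, which makes C3 the carbon of an aldehyde. C1-C2 rises to a double bond next to the cyclopropyl group. C5-C3 drops to a single bond, and C2-C8 drops to a single bond. The three-membered carbon ring is drawn the same on both sides and takes no part in the exchange. At the saddle point the reacting atoms form a ring of six atoms with the shape of a chair.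

How high does this saddle point lie above the reactant, and how does the answer depend on the level that evaluates it? A convention is needed for the energies: the level is B3LYP-D3(BJ)/def2-SVP in the gas phase and the energies are given in electronic energy, unless something else is named; a barrier is counted from the reactant at its lowest located minimum. The structures of the saddle point and of the minima on both sides were optimised at that level, and each other level is a single point on those structures.

For the climb at the geometry's own level the calculation finds a barrier of 26.5 kcal/mol in electronic energy above the reactant at its lowest located minimum at B3LYP-D3(BJ)/def2-SVP in the gas phase. The step as a whole has a reaction energy in electronic energy between the separate, relaxed molecules of the two sides at B3LYP-D3(BJ)/def2-SVP in the gas phase that comes to -16.7 kcal/mol.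

What does the next level with the same basis set give? The result is a barrier of 29.6 kcal/mol in electronic energy above the reactant at its lowest located minimum at PBE0-D3(BJ)/def2-SVP//B3LYP-D3(BJ)/def2-SVP in the gas phase. Set against the geometry's own level, in electronic energy in the gas phase, the change from B3LYP-D3(BJ)/def2-SVP to PBE0-D3(BJ)/def2-SVP//B3LYP-D3(BJ)/def2-SVP raises the barrier, counted from the reactant at its lowest located minimum, by 3.0 kcal/mol. The accompanying quantity is a reaction energy in electronic energy between the separate, relaxed molecules of the two sides at PBE0-D3(BJ)/def2-SVP//B3LYP-D3(BJ)/def2-SVP in the gas phase that comes to -18.1 kcal/mol.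

The remaining level differs in basis set as well. Its single points yield a barrier of 32.5 kcal/mol in electronic energy above the reactant at its lowest located minimum at M06-2X/6-311+G(d,p)//B3LYP-D3(BJ)/def2-SVP in the gas phase, along with a reaction energy in electronic energy between the separate, relaxed molecules of the two sides at M06-2X/6-311+G(d,p)//B3LYP-D3(BJ)/def2-SVP in the gas phase that comes to -15.8 kcal/mol. As for the difference, in electronic energy in the gas phase, the change from B3LYP-D3(BJ)/def2-SVP to M06-2X/6-311+G(d,p)//B3LYP-D3(BJ)/def2-SVP raises the barrier, counted from the reactant at its lowest located minimum, by 6.0 kcal/mol.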